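Start with the bonds in `CC(C)(C)[C:5]#[N+:9][CH2-:1].CO[C:3]#[CH:2]>>CO[C:3]1=[CH:2][CH2:1][N:9]=[C:5]1C(C)(C)C`: C5-C3 forms and C1-C2 forms. Nothing is drawn as broken outright, C5-N9 drops from triple to double, and C3-C2 is drawn triple in `CO[C:3]#[CH:2]` and double in the product. Is that the one way to join these two molecules? It is one of two: swap the two ends of that triple bond and you have `CC(C)(C)[C:5]#[N+:9][CH2-:1].CO[C:3]#[CH:2]>>CO[C:3]1=[CH:2][C:5](C(C)(C)C)=[N:9][CH2:1]1`, where C5-C2 forms and C1-C3 forms.

Now read the atoms. In `CC(C)(C)[C:5]#[N+:9][CH2-:1]`, N9 stands between C5 and C1. C5 carries the tert-butyl group, and C1 is a methylene end. In the other molecule, C3 carries the methoxy group and C2 carries a hydrogen. You can call C5 and C3 the substituted carbons and C2 the unsubstituted one. That is where the names of the two paths come from: the path joining C5 to C3 is substituted carbon at substituted carbon, and the path joining C5 to C2 is substituted carbon at unsubstituted carbon.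

What do the two products look like? Each drawn product holds a five-membered ring. In `CO[C:3]1=[CH:2][CH2:1][N:9]=[C:5]1C(C)(C)C`, the ring carbons bearing the methoxy and tert-butyl groups are neighbours. In `CO[C:3]1=[CH:2][C:5](C(C)(C)C)=[N:9][CH2:1]1`, C2 stands between them. You have the same two molecules, the same count of new bonds and two different rings.

What do you need to find out? Which new bond is the shorter at each transition state? How high is each barrier, counted from the same start? And what separates the two transition states?

Before you read those structures, one definition: the charges are IAO charges and the bond orders are of Wiberg's kind, in the IAO basis, at B3LYP-D3(BJ)/def2-SVP.

Take the pairing of C5 with C3 and go to its transition state. Which of the two new bonds is shorter there? C5-C3 at the transition state of the substituted carbon at substituted carbon path, 2.33 Å, is shorter than C1-C2, 2.78 Å. Now take the pairing of C5 with C2 and ask the same question. C1-C3 at the transition state of the substituted carbon at unsubstituted carbon path, 2.41 Å, is shorter than C5-C2, 2.61 Å. Where on the path do these two structures stand? The transition state is early in both paths.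

You are ready for the energies, and you need their convention: unless something else is named, an energy here is an electronic energy at ωB97M-V/def2-TZVP on geometries from B3LYP-D3(BJ)/def2-SVP in the gas phase and a barrier is counted from the separated molecules. Both paths start from the same two separated molecules, which gives you one zero for both. Set the two paths side by side: going from the substituted carbon at unsubstituted carbon path to the substituted carbon at substituted carbon path lowers the barrier in electronic energy above the separated molecules at ωB97M-V/def2-TZVP//B3LYP-D3(BJ)/def2-SVP in the gas phase by 2.0 kcal/mol, from 7.5 kcal/mol to 5.5 kcal/mol. The verdict on the fork is this: the substituted carbon at substituted carbon path is favoured over the substituted carbon at unsubstituted carbon path, of the paths computed.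

What separates the two transition states? Take one question at a time. How do the two new bonds compare in progress on the path joining C5 to C2? C1-C3 and C5-C2 are about equally far along at the transition state of the substituted carbon at unsubstituted carbon path.

Next, look at the two carbons of the old triple bond. The calculation places 0.12 e on C3 at the transition state of the substituted carbon at substituted carbon path, beside -0.37 e on C2. The other path has 0.11 e on C3 at the transition state of the substituted carbon at unsubstituted carbon path, beside -0.35 e on C2. And the two carbons of the other molecule? The two paths are about the same in the charge on C5 and the charge on C1, all at the transition state.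

What about the far end of each path, where the rings stand finished? The reaction energy in electronic energy between the separate, relaxed molecules of the two sides at ωB97M-V/def2-TZVP//B3LYP-D3(BJ)/def2-SVP in the gas phase on the substituted carbon at unsubstituted carbon path, -108.5 kcal/mol, is lower than that on the substituted carbon at substituted carbon path, -106.7 kcal/mol.

To finish, set the barriers you have already seen beside one more pair: the barrier in electronic energy above the separated molecules at B3LYP-D3(BJ)/def2-SVP in the gas phase on the substituted carbon at substituted carbon path, 2.6 kcal/mol, is lower than that on the substituted carbon at unsubstituted carbon path, 5.5 kcal/mol.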